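The bonds to be made and broken are read from the labels of this reaction: `C[C:4](=[CH2:2])[C:3](C)=[O:5].C1[CH:6]=[CH:7]1>>C[C:4]1=[C:3](C)[O:5][C@@H:7]2C[C@@H:6]2[CH2:2]1`.

The step drawn here, read from left to right, is a hetero-Diels-Alder reaction of a heterodiene with an alkene.

Which bonds are new? Two bonds form, C2-C6 and O5-C7. C2-C6 joins the methylene end of the open-chain molecule to one ring carbon of the small ring. O5-C7 joins the carbonyl oxygen to the other ring carbon. The two new bonds thus reach from the ends of one four-atom chain, C2, C4, C3 and O5, to the two atoms of one double bond, C6 and C7.

Which bonds are lost? As drawn, no bond breaks outright: every other change is a change of order. C2-C4 drops to a single bond. C3-O5 drops to a single bond. C6-C7 drops to a single bond as well. C4-C3, the single bond in the middle of the chain, rises to a double bond.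

What are the two molecules? The heterodiene `C=C(C)C(C)=O` is a ketone with a carbon-carbon double bond attached directly to its carbonyl carbon. The alkene `C1=CC1` is cyclopropene, whose double bond lies in a three-membered ring.

What do the reacting atoms carry? C2 bears two hydrogens. C4 bears a methyl group, and C3 bears a methyl group too. O5 is bonded to C3 alone. C6 and C7 each bear one hydrogen, and both are bonded to the unlabelled methylene carbon that completes the three-membered ring.

What comes out? The product is `C[C:4]1=[C:3](C)[O:5][C@@H:7]2C[C@@H:6]2[CH2:2]1`. Its six-membered ring runs through C2, C4, C3, O5, C7 and C6. The double bond of that ring is C4-C3, whose two carbons keep their methyl groups, and O5 stands between C3 and C7. The three-membered ring stays in place, and it shares C6-C7 with the six-membered ring.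

What shape does the step take on its way there? At the saddle point the reacting atoms form a ring of six atoms, and the shape is exo.

Counted from the complex of the two partners, the energies are electronic, at B3LYP-D3(BJ)/def2-SVP in the gas phase; how far a bond has come is measured by the share made of its change in Wiberg bond order from end to end of the path. 14.7 kcal/mol is the barrier, -50.1 kcal/mol the reaction energy. The saddle point has C2-C6 at 2.13 Å (bond order 0.37) and O5-C7 at 2.22 Å (bond order 0.23).

The 165 steps of its class, computed alike, have a median of 35% for how far the two forming bonds have come at the saddle point, and eight of ten lie between 28% and 42%; here it is 30% on the mean: this step lies inside that span. Cut in two at their median reaction energy, -29.0 kcal/mol, these steps part so: the more downhill half has its saddle points at a median of 30%, the other half at 39%: in this class the bonds have come less far at the saddle points of the more downhill steps; this step is of the more downhill half. Over 87 classes computed alike the classes' saddle points lie at a median of 27% in the most downhill third of the classes, by their median reaction energies (-107.9 kcal/mol to -31.5 kcal/mol), of 39% in the middle third and of 51% in the third at the uphill end (-9.5 kcal/mol to +39.7 kcal/mol); this step's class, at -29.0 kcal/mol, stands in the middle third; for related steps textbooks know this direction, the more downhill the earlier the saddle point, as the Hammond postulate. In 63 of every 100 steps of this step's class the bond that stands in C2-C6's place is further along at the saddle point than the one in O5-C7's, in 0 the other way round; in 37 the two are level or no call can be made; for this step no call can be made.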